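`CCOc1cccc([C:3]#[N+:6][S-:5])c1.Br[C:2]#[CH:7]>>CCOc1cccc(-[c:3]2[n:6][s:5][cH:7][c:2]2Br)c1`

`CCOc1cccc([C:3]#[N+:6][S-:5])c1.Cl[C:2]#[CH:7]>>CCOc1cccc(-[c:3]2[n:6][s:5][cH:7][c:2]2Cl)c1`

Read from left to right, both reactions drawn here are of one class: each is a 1,3-dipolar cycloaddition of a nitrile sulfide to an alkyne.

The bromo member and the chloro member differ at one position: the halogen on C2 of the alkyne is bromine in the bromo member and chlorine in the chloro member. The nitrile sulfide is the same molecule in both reactions. It has a benzene ring with an ethoxy group and, meta to that group, a linear three-atom unit. In this unit C3 is attached to the benzene ring and joined by a triple bond to N6, which carries a formal positive charge. N6 is bonded in turn to the terminal S5, which carries a formal negative charge. The alkyne partner has two carbons joined by a triple bond: C2 bears the halogen and C7 bears a hydrogen. In both reactions two bonds form, C3-C2 and S5-C7, and no bond breaks as drawn. C3-N6 and C2-C7 are triple bonds in the reactants and bonds within the ring in the product. The halogen therefore stands directly on an atom that gains a bond, while the ethoxy group stands further off, on the benzene ring. Each product is an isothiazole, a five-membered ring of C3, N6, S5, C7 and C2. Its C3 bears the ethoxyphenyl group, its C2 the halogen and its C7 the hydrogen.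

Which barrier is the lower is said only for gaps over 1.0 kcal/mol; all barriers here are electronic energies in the gas phase; a barrier means, for both members, the height above the separated molecules; no structure is optimised anew for either level: the geometries are those of B3LYP-D3(BJ)/def2-SVP. The bromo member comes to a barrier of 14.1 kcal/mol at M06-2X/def2-TZVP, the chloro member to one of 15.1 kcal/mol; the gap, 1.0 kcal/mol, is too close to call. For the bromo member the barrier at ωB97M-V/def2-TZVP is 11.7 kcal/mol, for the chloro member it is 12.8 kcal/mol, a gap of 1.1 kcal/mol with the bromo member as the lower. The bromo member's barrier moves by -2.4 kcal/mol from M06-2X/def2-TZVP to ωB97M-V/def2-TZVP, the chloro member's by -2.3 kcal/mol; the gap between the two, counted as the chloro member's barrier less the bromo member's, changes from +1.0 kcal/mol to +1.1 kcal/mol, by 0.1 kcal/mol. With 363 pairs of 281 reactions of this class counted, by size, the median move is 1.9 kcal/mol for a barrier and 0.1 kcal/mol for a gap, and eight gaps of ten move by 0.4 kcal/mol or less; 131 of the pairs have a gap that is called at M06-2X/def2-TZVP: at ωB97M-V/def2-TZVP the order is kept in 108 of these, turned round in none and too close to call in 23; this pair is one of those counted. Where a further pair of the class comes in, carry the gap over from M06-2X/def2-TZVP to ωB97M-V/def2-TZVP unchanged and allow 0.4 kcal/mol, which covers eight cases of ten; a barrier by itself moves by 1.9 kcal/mol in the median, at least twice as far as a gap (0.1 kcal/mol); what is counted is what the change of level does to a pair's gap, not the error of either level. For this pair the gap's move is 0.1 kcal/mol: within the 0.4 kcal/mol that covers eight cases of ten; the order of the two is too close to call at M06-2X/def2-TZVP and called at ωB97M-V/def2-TZVP, with the bromo member the lower.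

How often such an estimate holds was counted on some computed cases of the class; for further cases it may hold less often.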